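How does the ring in `O=C1OCC=C[C@H]1C1CC1` give off carbon dioxide, and how high is the barrier?

Start with the drawing, with its atoms labelled: `O=[C:7]1[O:3][CH2:1][CH:8]=[CH:2][C@H:9]1C1CC1`. The ring has six atoms: C7, O3, C1, C8, C2 and C9. C7 is the carbonyl carbon of the ester group, and its ring neighbour O3 is the ester oxygen. O3 is bonded to the methylene carbon C1, which sits next to the double bond between C8 and C2. C9 stands on the other side of that double bond: it is bonded to C2 and to C7, and it carries the cyclopropyl group and one hydrogen.

Now compare the two ends of the reaction. The products are `O=[C:7]=[O:3]` and the diene `[CH2:1]=[CH:8]/[CH:2]=[CH:9]/C1CC1`. Two bonds break, C9-C7 and C1-O3. C2-C8 drops to a single bond. C9-C2 and C8-C1 each rise to a double bond, and O3-C7 rises to a double bond as well.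

From these structures one would expect six electrons to move around the ring through a single transition state, with no intermediate. The forecaster reasoned that forming carbon dioxide and a conjugated diene would release a great deal of energy, and it concluded that the transition state would be central. The forecaster guessed a figure for the barrier, arguing that extrusions of this kind would need heating. The forecaster thought C1-O3 to be the polar and weaker bond, and it argued that breaking this bond would spread electrons over C1, C8 and C2. The cyclopropyl group on C9 was thought to offer C9-C7 only slight help. The forecaster concluded that C1-O3 would change first, with C9-C7 finishing its cleavage as the carbon dioxide departed.

Now for the calculation, and two conventions for reading it. For the energies along the path, note that unless something else is named, an energy here is an electronic energy at B3LYP-D3(BJ)/def2-SVP in the gas phase, and a barrier is counted from the minimum at the reactant end of the path. For the bonds, the bond orders are of Wiberg's kind, in the IAO basis and the charges are IAO charges.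

On the climb, watch the lengths of the two breaking bonds. At 24% of the stretch of the path in which the bonds change the electronic energy at B3LYP-D3(BJ)/def2-SVP in the gas phase is 26.5 kcal/mol above the minimum at the reactant end of the path, with C9-C7 at 1.61 Å (bond order 0.85), C1-O3 at 1.85 Å (0.70).

Where does the transition state lie? The transition state comes at 50% of the stretch of the path in which the bonds change. The blind forecast that the transition state would be central holds: judged by how far the bond changes have come, the transition state is central.

How high is that saddle point? The calculation gives a barrier of 38.8 kcal/mol in electronic energy above the minimum at the reactant end of the path at B3LYP-D3(BJ)/def2-SVP in the gas phase. Beside it stands a barrier of 44.3 kcal/mol in electronic energy above the minimum at the reactant end of the path at ωB97M-V/def2-TZVP//B3LYP-D3(BJ)/def2-SVP in the gas phase. Regarding the height, the blind forecast of 40.0 kcal/mol for the barrier in electronic energy above the minimum at the reactant end of the path at B3LYP-D3(BJ)/def2-SVP in the gas phase was 1.2 kcal/mol too high, which counts as a hit.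

Do the two breaking bonds change together or one after the other? C1-O3 is half changed at 41% of the stretch of the path in which the bonds change, and C9-C7 is half changed at 55% of that stretch. At the transition state, C9-C7 is less advanced than C1-O3. As for the sequence, the blind forecast that C1-O3 would change before C9-C7 along the path has the numbers leaning in its favour: they put C1-O3 ahead, though not by enough on every measure for a firm call.

The forecast that the path would run in one stage holds: the path runs in one stage.

Past the saddle point, look at what remains of the two bonds as the fragments separate. At 96% of the stretch of the path in which the bonds change the electronic energy at B3LYP-D3(BJ)/def2-SVP in the gas phase is 16.9 kcal/mol above the minimum at the reactant end of the path, with C9-C7 at 2.34 Å (bond order 0.09), C1-O3 at 2.42 Å (0.03).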